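`C1[C@H](C[NH:7][c:3]2[c:2](cccn2)[NH:8][C:4](=[O:5])[CH2:1]C(F)(F)F)CC[C@@](C1)(c1c(cccc1)OC(F)(F)F)C#N`

What moves here is the amide link C4-N8, joining the carbonyl carbon C4 to the nitrogen N8 on the pyridine ring, in this molecule: `C1[C@H](C[NH:7][c:3]2[c:2](cccn2)[NH:8][C:4](=[O:5])[CH2:1]C(F)(F)F)CC[C@@](C1)(c1c(cccc1)OC(F)(F)F)C#N`

The step is a turn about the carbon-nitrogen bond of an N-aryl amide. On one side of the link, C4 carries O5 and the trifluoroethyl methylene C1; on the other, N8 carries H8 and the ring carbon C2, whose neighbour C3 bears the amine nitrogen with H7. Behind both geometries and energies stands the neural network potential OrbMol v2. The side of O5 is held by C2 in the form it leaves and by H8 in the form it reaches.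

The forecaster read the start as the usual form of a secondary anilide-type amide and the end as the less favoured one, with the ring beside C1. H7 looked able to reach O5 from the neighbouring ring position, which promised extra stability at the start, and the end form lost that contact entirely. The end form also paid for pressing the twisted pyridine ring against C1, so the forecaster called the step uphill. For the barrier, the forecaster began from the usual gas-phase rotation of secondary amides, took a little off because the aryl group competed weakly for the nitrogen lone pair, and put a little back because the electron-poor acyl group strengthened donation from nitrogen to the carbonyl. The forecaster then added a further amount, judging the contact to H7 largely broken at the saddle. There, the forecaster reasoned, the nitrogen lone pair left conjugation and the nitrogen pyramidalised, so C4-N8 stretched.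

Counting starts at the starting minimum, in gas-phase electronic energy, if nothing else is said. The calculation lands on a saddle point 15.0 kcal/mol above the start in electronic energy and a barrier of 14.9 kcal/mol in free energy at 298 K, Grimme's treatment of low modes. The path began from one starting conformer. The step ends 1.1 kcal/mol below its start in electronic energy. That leaves 16.1 kcal/mol in electronic energy for the reverse step. In free energy at 298 K, the end minus the start is -1.1 kcal/mol. Only one of the two paths over the top was calculated.

On to the geometry, point by point. In the form it leaves C4-N8 is 1.36 Å, at the saddle point 1.44 Å, in the form it reaches 1.37 Å. The sum of the three bond angles at N8 moves from 360° through about 335° at the saddle to 359°. The dihedral angle O5-C4-N8-H8 is about -175° in the form it leaves, 66° at the saddle and about 0° in the form it reaches. At the transition state C2 and H8 straddle the carbonyl plane and lean toward O5. Now for the contact the forecast leaned on: the contact H7···O5 reads 2.1 Å at the saddle point, against 2.0 Å in the form it leaves and 3.8 Å in the form it reaches. The guess that this contact would be largely broken at the saddle did not hold. The group joined through C2-N8 turns as well. The twist about C2-N8 (zero when flat) moves from about 55° through about 80° at the transition state to about 70°. The group joined through C4-C1 turns as well. The potential approximates ωB97M-V in def2-TZVPD.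

Time to score the forecast. The guess for the barrier in electronic energy, 19.0 kcal/mol, lay 4.0 kcal/mol too high. The forecast of 6.0 kcal/mol for the end minus the start in electronic energy proved 7.1 kcal/mol too high. For the axis at the saddle point the guess, 1.44 Å, equals what was computed.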